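`CC(C)(C)[C@:7]1(C)[CH:1]=[CH:6][O:4]1>>CC(C)(C)/[C:7](C)=[CH:1]/[CH:6]=[O:4]`

`COc1cccc([C@@:7]2(C)[CH:1]=[CH:6][O:4]2)c1>>COc1cccc(/[C:7](C)=[CH:1]/[CH:6]=[O:4])c1`

As drawn, from left to right, either reaction is a four-electron ring opening of a 2H-oxete.

The one change between the two structures is the group on C7: a tert-butyl group in the tert-butyl member, a 3-methoxyphenyl group in the 3-methoxyphenyl member. The tert-butyl group is attached through its quaternary carbon; the 3-methoxyphenyl group is attached through a carbon of its benzene ring, with the methoxy group meta to that carbon. Each reactant is a four-membered ring of O4, C6, C1 and C7, with a double bond between C1 and C6. C7 is the saturated ring carbon, and in both members it also bears a methyl group. In both reactions O4-C7 breaks and the ring opens. C6-C1 drops to a single bond, O4-C6 rises to a double bond and C1-C7 rises to a double bond. The varied group sits directly on C7, an atom of the breaking bond and of the new double bond. Each product is an open-chain unsaturated aldehyde: C6 is the aldehyde carbon with O4 as its oxygen, and C7 carries the methyl group and the varied group, the latter trans to C6 across the C1-C7 double bond.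

The barriers are told at B3LYP-D3(BJ)/def2-SVP, in the gas phase, all of them; each structure is optimised at B3LYP-D3(BJ)/def2-SVP, and the harmonic frequencies are computed on it at the same level; both members' barriers are counted from the reactant at its lowest located minimum; a gap is called only where it is larger than 1.0 kcal/mol; 298.15 K and 1 atm, ideal gas, are the conditions of the free energies.

The tert-butyl member comes to a barrier of 23.9 kcal/mol in electronic energy, the 3-methoxyphenyl member to one of 20.1 kcal/mol: the 3-methoxyphenyl member has the lower one, by 3.8 kcal/mol.

In free energy, the tert-butyl member has a barrier of 22.3 kcal/mol and the 3-methoxyphenyl member one of 19.1 kcal/mol; the gap is 3.2 kcal/mol, and the lower barrier is the 3-methoxyphenyl member's.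

Going from electronic energy to free energy, the barrier of the tert-butyl member moves by -1.6 kcal/mol, that of the 3-methoxyphenyl member by -1.0 kcal/mol; with its sign, as the 3-methoxyphenyl member's barrier less the tert-butyl member's, the gap reads -3.8 kcal/mol and then -3.2 kcal/mol: a move of 0.6 kcal/mol.

Taking the counted pairs of the class together, 368 pairs of 264 reactions, a single barrier moves by a median of 1.9 kcal/mol, the gap of a pair by a median of 0.4 kcal/mol, signs left aside; eight of ten gaps keep within 1.0 kcal/mol; the order that is called in electronic energy, in 296 pairs, stands in free energy in 282, is turned round in none and is too close to call in 14; this pair is among those counted.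

For a further pair of this class, what the gap is in electronic energy serves as the estimate in free energy, and 1.0 kcal/mol is what eight of ten keep within; a single barrier is another matter: its median move, 1.9 kcal/mol, is at least twice the gap's, 0.4 kcal/mol; these numbers are on the change of the kind of energy alone, not on how true the harmonic treatment is.

The gap of this pair moves by 0.6 kcal/mol, which lies within the 1.0 kcal/mol of eight in ten; the 3-methoxyphenyl member has the lower barrier in electronic energy and in free energy alike: the order holds.

How often such an estimate holds was counted on some computed cases of the class; for further cases it may hold less often.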